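Before any barrier is quoted, what has to happen to the bonds? In `c1c(C2CC2)[c:5]([O:7][CH2:6][CH:11]=[CH2:1])[cH:8][cH:4][cH:2]1` the C8-C1 bond forms and the O7-C6 bond breaks. Around them, C5-O7 rises to a double bond, C6-C11 rises to a double bond, and C11-C1 drops to a single bond. The result is `C1=C(C2CC2)[C:5](=[O:7])[C@H:8]([CH2:1][CH:11]=[CH2:6])[CH:4]=[CH:2]1`, where C8 carries the allyl group and a hydrogen. At the saddle point six of the labelled atoms form a ring, in the boat shape.

How high is the climb, and what exactly is being counted when that is asked? A convention has to be fixed: unless something else is named, an energy here is an electronic energy at ωB97M-V/def2-TZVP on geometries from B3LYP-D3(BJ)/def2-SVP in the gas phase, and a barrier is counted from the reactant at its lowest located minimum. For this saddle point the calculation finds a 43.7 kcal/mol barrier in electronic energy above the reactant at its lowest located minimum at ωB97M-V/def2-TZVP//B3LYP-D3(BJ)/def2-SVP in the gas phase.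

Is the lowest minimum the only place to start the count? The path itself ends in a minimum of its own. For that starting point the result is a 43.0 kcal/mol barrier in electronic energy above the minimum at the reactant end of the path at ωB97M-V/def2-TZVP//B3LYP-D3(BJ)/def2-SVP in the gas phase.

What happens once the nuclei are allowed to vibrate? In the computed frequencies, going from electronic energy to electronic energy with zero-point energy at B3LYP-D3(BJ)/def2-SVP in the gas phase lowers the barrier, counted from the reactant at its lowest located minimum, by 1.9 kcal/mol. The climb then comes out as a 41.9 kcal/mol barrier in electronic energy with zero-point energy above the reactant at its lowest located minimum at ωB97M-V/def2-TZVP//B3LYP-D3(BJ)/def2-SVP in the gas phase.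

What does the thermal content add? The enthalpy of activation is the difference in enthalpy between the transition state and the starting point, thermal energy of motion included. Here going from electronic energy to enthalpy at B3LYP-D3(BJ)/def2-SVP in the gas phase lowers the barrier, counted from the reactant at its lowest located minimum, by 2.0 kcal/mol, which leaves a 41.7 kcal/mol barrier in enthalpy above the reactant at its lowest located minimum at ωB97M-V/def2-TZVP//B3LYP-D3(BJ)/def2-SVP in the gas phase.

Does the treatment of the low modes matter to the free energy? With them treated specially the calculation yields a 42.2 kcal/mol barrier in free energy (low modes after Grimme, 1 atm) above the reactant at its lowest located minimum at ωB97M-V/def2-TZVP//B3LYP-D3(BJ)/def2-SVP in the gas phase. Does the standard state matter? In that same treatment the other standard state shows a 42.2 kcal/mol barrier in free energy (low modes after Grimme, 1 M) above the reactant at its lowest located minimum at ωB97M-V/def2-TZVP//B3LYP-D3(BJ)/def2-SVP in the gas phase. And the plain harmonic value? That one is a 42.5 kcal/mol barrier in free energy (harmonic, 1 atm) above the reactant at its lowest located minimum at ωB97M-V/def2-TZVP//B3LYP-D3(BJ)/def2-SVP in the gas phase.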